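Start with what the drawing itself can vouch for. The reaction as drawn is `C[C:8]1=[CH:5][CH2:10][S:7](=O)(=O)[CH2:9][CH:1]=[C:2]1C(F)F>>C/[C:8]([CH:5]=[CH2:10])=[C:2](\C(F)F)[CH:1]=[CH2:9].O=[S:7]=O`. S7 carries two oxygens and stands in a seven-membered ring between two methylene carbons, C10 and C9. Next to C10 stands C5, doubly bonded to C8, and C8 carries a methyl group. Next to C9 stands C1, doubly bonded to C2, and C2 carries a difluoromethyl group. The ring closes through the single bond between C8 and C2.

What has to change? C10-S7 and C9-S7 break, and S7 leaves with its two oxygens. C10-C5, C8-C2 and C1-C9 each rise to a double bond, while C5-C8 and C2-C1 each drop to a single bond.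

The step drawn here, read from left to right, is a cheletropic loss of sulfur dioxide from a 2,7-dihydrothiepine 1,1-dioxide to a hexa-1,3,5-triene whose middle double bond is cis along the chain.

In the triene that forms, the chain runs cis through the middle double bond, so the two other groups on that bond, one of them a methyl group, stand cis to each other; whether the bond is labelled E or Z depends only on the priority ranks of its groups.

What can the drawing not vouch for? How high is the saddle point between these two sides, and how far does that figure differ from one level to the next? The saddle point and the minima on both sides were optimised at B3LYP-D3(BJ)/def2-SVP, and every other level here is a single point on those structures. One convention comes first: unless something else is named, barriers are counted from the reactant at its lowest located minimum and given in electronic energy, in the gas phase, at B3LYP-D3(BJ)/def2-SVP.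

A careful reader asks for the differences before the figures, one level at a time. With B3LYP-D3(BJ)/def2-SVP as the reference, M06-2X/6-311+G(d,p)//B3LYP-D3(BJ)/def2-SVP gives a barrier, counted from the reactant at its lowest located minimum, that is 10.4 kcal/mol higher, in electronic energy in the gas phase.

Two levels share a functional and differ in basis set, and each needs its own check. For the first of the pair, with B3LYP-D3(BJ)/def2-SVP as the reference, PBE0-D3(BJ)/def2-SVP//B3LYP-D3(BJ)/def2-SVP gives a barrier, counted from the reactant at its lowest located minimum, that is 8.9 kcal/mol higher, in electronic energy in the gas phase. For the second, with B3LYP-D3(BJ)/def2-SVP as the reference, PBE0-D3(BJ)/def2-TZVP//B3LYP-D3(BJ)/def2-SVP gives a barrier, counted from the reactant at its lowest located minimum, that is 14.1 kcal/mol higher, in electronic energy in the gas phase.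

Two levels remain, each with its own functional. For the first of these, with B3LYP-D3(BJ)/def2-SVP as the reference, ωB97M-V/def2-TZVP//B3LYP-D3(BJ)/def2-SVP gives a barrier, counted from the reactant at its lowest located minimum, that is 16.8 kcal/mol higher, in electronic energy in the gas phase. For the second, with B3LYP-D3(BJ)/def2-SVP as the reference, ωB97X-D/def2-SVP//B3LYP-D3(BJ)/def2-SVP gives a barrier, counted from the reactant at its lowest located minimum, that is 10.7 kcal/mol higher, in electronic energy in the gas phase.

A difference still leaves the height open. What are the figures themselves, with the reference level at the head and the others in the same order?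

Level after level on the same structures (the saddle point and the minima on both sides, from B3LYP-D3(BJ)/def2-SVP), the barrier in electronic energy above the reactant at its lowest located minimum in the gas phase reads 23.5 kcal/mol at B3LYP-D3(BJ)/def2-SVP, 33.9 kcal/mol at M06-2X/6-311+G(d,p), 32.4 kcal/mol at PBE0-D3(BJ)/def2-SVP, 37.6 kcal/mol at PBE0-D3(BJ)/def2-TZVP, 40.3 kcal/mol at ωB97M-V/def2-TZVP and 34.2 kcal/mol at ωB97X-D/def2-SVP.

One question is left, and it concerns the far end of the path: how much energy lies between the ring and its two products at each level? The first figure is a reaction energy that comes to 18.0 kcal/mol between the separate, relaxed molecules of the two sides, in electronic energy at B3LYP-D3(BJ)/def2-SVP in the gas phase. Next comes a reaction energy that comes to 23.3 kcal/mol between the separate, relaxed molecules of the two sides, in electronic energy at M06-2X/6-311+G(d,p)//B3LYP-D3(BJ)/def2-SVP in the gas phase. The pair that share a functional bring a reaction energy that comes to 29.0 kcal/mol between the separate, relaxed molecules of the two sides, in electronic energy at PBE0-D3(BJ)/def2-SVP//B3LYP-D3(BJ)/def2-SVP in the gas phase. Its partner brings a reaction energy that comes to 33.2 kcal/mol between the separate, relaxed molecules of the two sides, in electronic energy at PBE0-D3(BJ)/def2-TZVP//B3LYP-D3(BJ)/def2-SVP in the gas phase. The remaining two levels bring, in turn, a reaction energy that comes to 26.3 kcal/mol between the separate, relaxed molecules of the two sides, in electronic energy at ωB97M-V/def2-TZVP//B3LYP-D3(BJ)/def2-SVP in the gas phase and a reaction energy that comes to 22.6 kcal/mol between the separate, relaxed molecules of the two sides, in electronic energy at ωB97X-D/def2-SVP//B3LYP-D3(BJ)/def2-SVP in the gas phase.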